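Start with what the drawing of `Brc1c[cH:10][cH:5][cH:11][c:2]1[O:4][CH2:7][CH:3]=[CH2:1]` shows. The ring carbon C2 carries the ether oxygen O4, and O4 carries an allyl chain: the methylene C7, then C3, then the terminal alkene carbon C1. On one side of C2 sits the ring carbon that bears bromine. On the other side sits C11, which bears only hydrogen, and beyond it come C5 and C10. In the product `BrC1=C[CH:10]=[CH:5][C@H:11]([CH2:1][CH:3]=[CH2:7])[C:2]1=[O:4]` the allyl chain has moved to C11 and is attached through C1. The bond C11-C1 forms and the bond O4-C7 breaks. C2-O4 rises to a double bond, and so does C7-C3, while C3-C1 drops to a single bond. The benzene ring ends as a bromo-substituted cyclohexadienone with a new stereocentre at C11. At the transition state six of the labelled atoms form a ring, and its shape is a boat.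

What would one make of this from the structures alone? The forecaster reasoned that the allyl group shifts through one cyclic transition state, so the path should run in a single stage. It reasoned that the ring carbon must give up part of the stabilization of the benzene ring before it can bond, so the break at oxygen was expected to run ahead of the making of the new carbon-carbon bond. The forecaster thought that the loss of this stabilization should make the barrier greater than in a purely aliphatic allyl vinyl ether, and that the boat arrangement would add a further cost. The bromine was expected to do little, since the forecaster pictured it on the side of the ring that takes no part. On position, the forecaster judged that the transition state would be central.

Now to the path itself, and two conventions are needed. For the energies, what follows is electronic energy at B3LYP-D3(BJ)/def2-SVP in the gas phase wherever nothing else is named, with each barrier counted from the minimum at the reactant end of the path. For the bonds, by bond order is meant the Wiberg bond order in the IAO basis.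

Look at the ether bond and at the gap between C1 and C11 on the way up: at 26% of the stretch of the path in which the bonds change the electronic energy at B3LYP-D3(BJ)/def2-SVP in the gas phase is 28.0 kcal/mol above the minimum at the reactant end of the path, with C11-C1 at 2.58 Å (bond order 0.09), O4-C7 at 1.87 Å (0.59). The next thing to ask is where the top lies. According to the calculation, the transition state comes at 56% of the stretch of the path in which the bonds change. The climb to it is a barrier in electronic energy above the minimum at the reactant end of the path at B3LYP-D3(BJ)/def2-SVP in the gas phase that comes to 35.4 kcal/mol. On the same geometry a second method gives a barrier in electronic energy above the minimum at the reactant end of the path at ωB97M-V/def2-TZVP//B3LYP-D3(BJ)/def2-SVP in the gas phase that comes to 42.8 kcal/mol. As for the height, the blind forecast of 34.0 kcal/mol for the barrier in electronic energy above the minimum at the reactant end of the path at B3LYP-D3(BJ)/def2-SVP in the gas phase came out 1.4 kcal/mol too low, which counts as a hit. The blind forecast that the transition state would be central holds: judged by how far the bond changes have come, the transition state is central.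

Beyond the top, the same two distances are worth checking close to the product end: at 97% of the stretch of the path in which the bonds change the electronic energy at B3LYP-D3(BJ)/def2-SVP in the gas phase is 23.0 kcal/mol above the minimum at the reactant end of the path, with C11-C1 at 1.70 Å (bond order 0.84), O4-C7 at 2.58 Å (0.02).

How do the two bond changes sit relative to each other along the way? The computed path says that O4-C7 reaches half of its change at 35% of the stretch of the path in which the bonds change, and that C11-C1 reaches half of its change at 66% of that stretch. Concerning the sequence, the blind forecast that O4-C7 would change before C11-C1 along the path holds: along the path C11-C1 lags behind O4-C7. On the number of stages, the forecast that the path would run in one stage holds: the path runs in one stage.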